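`C[C:3](=[CH2:9])[CH-:4][N+:2]#[C:5]c1ccccc1Cl`

Which bonds have to be made and broken among C3, C4, C5, C9 and N2 in `C[C:3](=[CH2:9])[CH-:4][N+:2]#[C:5]c1ccccc1Cl>>C[C:3]1=[CH:4][N:2]=[C:5](c2ccccc2Cl)[CH2:9]1`?

The step drawn here, read from left to right, is a 1,5-electrocyclisation of a C-vinyl nitrile ylide.

The one new bond is C5-C9. No bond is broken as drawn.

What is the reactant? It is an open chain with formal charges on two neighbouring atoms: C4 bears one hydrogen and a negative charge, and N2 bears a positive charge. N2 is triply bonded to C5, which carries a benzene ring with a chlorine on the ring carbon next to the point of attachment. At the other end of the chain, C3 carries a methyl group and is double-bonded to C9, a methylene end with two hydrogens.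

What is the product? It is a five-membered ring of C3, C4, N2, C5 and C9, with no formal charge on any atom. The methyl group on C3 and the chlorinated benzene ring on C5 are now substituents of this ring, and C9 is its methylene carbon, lying between C3 and C5.

Which drawn bonds change their order? C3-C9 drops to a single bond, C4-C3 rises to a double bond, and C5-N2 drops from a triple to a double bond.

Both levels are run on one set of geometries, from B3LYP-D3(BJ)/def2-SVP; by reaction energy is meant the difference between the reactant and the product, each at its lowest located minimum; all energies are electronic energies in the gas phase. At B3LYP-D3(BJ)/def2-SVP this step's reaction energy is -42.1 kcal/mol; at ωB97M-V/def2-TZVP it is -50.1 kcal/mol; the shift is -8.0 kcal/mol. For this class (99 counted steps), the median shift is -8.9 kcal/mol and eight of ten fall between -9.8 kcal/mol and -7.5 kcal/mol; this step is among those counted and lies inside that span. With a further step of this class in hand, the estimate of the reaction energy at ωB97M-V/def2-TZVP is the value at B3LYP-D3(BJ)/def2-SVP less 8.9 kcal/mol, allowing 1.4 kcal/mol, that span's farthest reach from its median; the margin tells how well the one level can stand in for the other in this class, not how accurate either is. On this step: -42.1 kcal/mol less 8.9 kcal/mol gives -51.0 kcal/mol; the calculation at ωB97M-V/def2-TZVP has -50.1 kcal/mol; the difference, 0.9 kcal/mol, is inside the margin.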